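`C=[CH:5]CC(O)CO.O=[C:8]=[NH:4]`

In this step C8-C5 forms, N4-H5 forms, C5-H5 breaks and C8-N4 drops to a single bond. The partners are `C=[CH:5]CC(O)CO`, whose C5 is the inner carbon of the terminal double bond and carries the side chain with its two hydroxyl groups, and `[NH:4]=[C:8]=O`, in which C8 stands between oxygen and N4. H5 starts on C5 and ends on N4, while C8 ends on C5 in the place that H5 has left, and the product is the primary amide `C=[C:5](CC(O)CO)[C:8]([NH2:4])=O`. The double bond between C5 and its methylene end stands on both sides of the arrow, and so do both hydroxyl groups.

At the saddle point the reacting atoms C5, C8, N4 and H5 form a ring of four atoms. That saddle point and the minima on both sides were optimised at B3LYP-D3(BJ)/def2-SVP, and each other level discussed here is a single point on those geometries. How high does the saddle point stand above the two molecules, and how far does that number differ from one level to another? Energies are given in electronic energy at B3LYP-D3(BJ)/def2-SVP in the gas phase, unless something else is named, and a barrier is counted from the separated molecules. The geometry's own level gives a barrier of 51.9 kcal/mol in electronic energy above the separated molecules at B3LYP-D3(BJ)/def2-SVP in the gas phase.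

The same level stripped of its dispersion term comes next. What does the barrier come to there? The calculation finds a barrier of 58.0 kcal/mol in electronic energy above the separated molecules at B3LYP/def2-SVP//B3LYP-D3(BJ)/def2-SVP in the gas phase. At B3LYP-D3(BJ)/def2-SVP, in electronic energy, the D3(BJ) dispersion term lowers the barrier, counted from the separated molecules, by 6.1 kcal/mol.

Two further levels remain, each with its own functional and a basis set other than the one used for the geometry. What does each of them give for this saddle point? The first of the two yields a barrier of 59.9 kcal/mol in electronic energy above the separated molecules at M06-2X/def2-TZVP//B3LYP-D3(BJ)/def2-SVP in the gas phase. Set against B3LYP-D3(BJ)/def2-SVP, M06-2X/def2-TZVP//B3LYP-D3(BJ)/def2-SVP raises the barrier, counted from the separated molecules, by 8.0 kcal/mol, both in electronic energy in the gas phase. For the second single point the computed value is a barrier of 58.7 kcal/mol in electronic energy above the separated molecules at ωB97M-V/def2-TZVP//B3LYP-D3(BJ)/def2-SVP in the gas phase. Set against B3LYP-D3(BJ)/def2-SVP, ωB97M-V/def2-TZVP//B3LYP-D3(BJ)/def2-SVP raises the barrier, counted from the separated molecules, by 6.8 kcal/mol, both in electronic energy in the gas phase.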